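A: Start with the groups in `C1(=O)O[C@H](CN1c1ccc(-c2[c:1]c(OC[CH:8]=[CH2:2])c(cc2)C#N)cn1)CO>>c1cc(c2OC[C@@H:8]([c:1]2c1-c1cnc(N2C(=O)O[C@H](C2)CO)cc1)[CH2:2])C#N`. C1 is the radical carbon of the benzene ring. One of its neighbours carries the allyloxy oxygen, and the other carries the pyridine ring.

B: And the allyl chain?

A: The oxygen holds a methylene carbon, which is bonded to C8. C8 carries one hydrogen and is double-bonded to C2, a terminal methylene carbon. The cyano group stands on the ring carbon beside the one with the oxygen.

B: Which bonds change?

A: C8-C1 forms. C2-C8 turns into a single bond. No bond is drawn as breaking, and in the product C2 carries the radical. The step is an attack of an aryl radical on an allyl group that makes a five-membered ring.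

B: C1 bonds to C8, and C2 stays outside the new ring. How long is the forming bond at the saddle point? And what has happened to C2-C8 there?

A: The transition state shows a C8-C1 separation of 2.33 Å in the transition structure and C2-C8 measuring 1.34 Å at the saddle point.

B: What are the values on the two drawn sides?

A: The double bond on the left of the arrow has C2-C8 of length 1.32 Å at the start of the path. On the right of the arrow, the optimised structure has C2-C8 of length 1.49 Å in the path's last minimum, with C8-C1 at 1.53 Å in the path's last minimum.

B: How high is the barrier, and what is the energy balance of the step?

A: For what comes, the measure is gas-phase electronic energy, from the minimum on the reactant side. The coordinates and energies were computed with OrbMol v2 (a neural network potential). The ring closure has a 3.2 kcal/mol barrier. The path was followed from one initial conformer.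

B: And the balance?

A: The step comes with a -33.6 kcal/mol reaction energy between the two end minima. The potential approximates ωB97M-V/def2-TZVPD.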